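Let us put the two reactions on the board and read what is drawn. Here is the 3-pyridyl member: `[BH3-:2][NH3+:6].c1cncc([C:7](C2CC2)=[O:1])c1>>[BH2:2][NH2:6].c1cncc([C@H:7](C2CC2)[OH:1])c1`. Beside it stands the 1,3-dioxolan-2-yl member: `[BH3-:2][NH3+:6].C1COC([C:7](C2CC2)=[O:1])O1>>[BH2:2][NH2:6].C1COC([C@@H:7](C2CC2)[OH:1])O1`. The partner in both is `[BH3-:2][NH3+:6]`, with boron B2 bound to nitrogen N6, H2 on B2 and H6 on N6. In both ketones, C7 is a carbonyl carbon, double-bonded to O1 and carrying a cyclopropyl group. Two bonds form, H6-O1 and H2-C7, and two break, H6-N6 and B2-H2, while C7-O1 drops to a single bond.

The one thing we vary is the second group on C7, and C7 is itself an atom that gains a bond. The 3-pyridyl group is a six-membered ring with one ring nitrogen. The 1,3-dioxolan-2-yl group is a five-membered ring, and its attached carbon bears two oxygen atoms.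

What could one say from the drawings alone? The forecaster reasoned that the 3-pyridyl group would be conjugated with the carbonyl. It expected that conjugation to be partly lost as C7 pyramidalized, and that loss should raise the barrier. The forecaster judged that the pull of the ring nitrogen would matter less. For the 1,3-dioxolan-2-yl group the forecaster expected no conjugation with the carbonyl. The forecaster reasoned that the two oxygen atoms would withdraw electron density and leave C7 more electrophilic. The forecaster concluded that the 1,3-dioxolan-2-yl member would have the lower barrier, and it guessed a size for the gap as well.

Before an energy goes on the board, we note that barriers are counted from the separated molecules; unless something else is named they are given in electronic energy, in the gas phase, at ωB97M-V/def2-TZVP//B3LYP-D3(BJ)/def2-SVP. On the ordering of the pair, the blind forecast that the 1,3-dioxolan-2-yl member would have the lower barrier holds: the barrier in electronic energy above the separated molecules at ωB97M-V/def2-TZVP//B3LYP-D3(BJ)/def2-SVP in the gas phase for the 3-pyridyl member, 8.8 kcal/mol, is higher than that for the 1,3-dioxolan-2-yl member, 3.2 kcal/mol. Set side by side, the barrier in electronic energy above the separated molecules at ωB97M-V/def2-TZVP//B3LYP-D3(BJ)/def2-SVP in the gas phase of the 3-pyridyl member lies 5.6 kcal/mol above that of the 1,3-dioxolan-2-yl member. The blind forecast of 2.0 kcal/mol for the gap by which the 1,3-dioxolan-2-yl member would lie below the other, both barriers taken in electronic energy above the separated molecules at ωB97M-V/def2-TZVP//B3LYP-D3(BJ)/def2-SVP in the gas phase, came out 3.6 kcal/mol too small.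

Now we go to the two transition states and take them bond by bond. By bond order is meant the Wiberg bond order in the IAO basis, by charge the IAO charge, at B3LYP-D3(BJ)/def2-SVP. The group we changed stands on C7. The next pair of bonds to ask about is B2-H2 and H2-C7. B2-H2 and H2-C7 are about equally far along at the transition state of the 3-pyridyl member, and at the transition state of the 1,3-dioxolan-2-yl member, B2-H2 and H2-C7 are about equally far along. At the other end of the transfer we come to the two bonds of H6, H6-N6 and H6-O1. H6-O1 and H6-N6 are about equally far along at the transition state of the 3-pyridyl member, and at the transition state of the 1,3-dioxolan-2-yl member, H6-O1 and H6-N6 are about equally far along.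

Reading across the pair, the two members are about the same in the H2-C7 distance, the H6-N6 distance, the B2-H2 distance, the charge on H6, the charge on N6, the charge on B2, the charge on H2, the charge on C7 and the charge on O1, all at the transition state. The distance still open is H6-O1, where the optimised structures have H6-O1 measuring 1.33 Å at the transition state of the 3-pyridyl member and H6-O1 measuring 1.36 Å at the transition state of the 1,3-dioxolan-2-yl member. Along the path, the transition state of the 3-pyridyl member is early, while the transition state of the 1,3-dioxolan-2-yl member is central.

At the end of the step, the reaction energy in electronic energy between the separate, relaxed molecules of the two sides at ωB97M-V/def2-TZVP//B3LYP-D3(BJ)/def2-SVP in the gas phase for the 3-pyridyl member, -16.8 kcal/mol, is higher than that for the 1,3-dioxolan-2-yl member, -22.8 kcal/mol. We close with a second pair of barriers: the barrier in electronic energy above the separated molecules at B3LYP-D3(BJ)/def2-SVP in the gas phase for the 1,3-dioxolan-2-yl member, -3.6 kcal/mol, is lower than that for the 3-pyridyl member, 3.4 kcal/mol.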